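Let us start with what is drawn. The three-atom partner `[CH:4]#[N+:5][NH-:9]` is a chain: C4 carries one hydrogen and is drawn triply bonded to N5, N5 carries the formal positive charge, and N9 at the other end carries a hydrogen and the formal negative charge. The alkene `COC(OC)[CH:3]=[CH2:6]` has an unsubstituted methylene end, C6, and an inner carbon, C3, which bears one hydrogen and the carbon that holds the two methoxy groups. That acetal carbon is next to the reacting atoms and is not one of them.

In the product `COC(OC)[C@H:3]1[CH:4]=[N:5][NH:9][CH2:6]1` the chain ends have found the alkene carbons. C4-C3 forms and N9-C6 forms, so two new bonds close a ring, and the acetal-bearing C3 ends up beside C4 while the methylene C6 sits on N9. C3-C6 drops to a single bond. The C4-N5 link is drawn as a triple bond on the left and as a double bond on the right. At the saddle point the reacting atoms C3, C4, N5, N9 and C6 form a ring of five atoms.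

Now we need an energy, and with it a convention: the level is B3LYP-D3(BJ)/def2-SVP in the gas phase and the energies are given in electronic energy, unless something else is named; a barrier is counted from the separated molecules. The saddle point and the minima on both sides were optimised at that level, and every other level we write down is a single point on those structures. How high is the barrier there, and what does each of the other levels make of it?

At the geometry's own level we write a 3.8 kcal/mol barrier in electronic energy above the separated molecules at B3LYP-D3(BJ)/def2-SVP in the gas phase. Keeping the functional and changing the basis set, the calculation gives a 6.1 kcal/mol barrier in electronic energy above the separated molecules at B3LYP-D3(BJ)/def2-TZVP//B3LYP-D3(BJ)/def2-SVP in the gas phase. Next on the board is a 4.7 kcal/mol barrier in electronic energy above the separated molecules at M06-2X/6-31G(d)//B3LYP-D3(BJ)/def2-SVP in the gas phase. The fourth entry is a 5.0 kcal/mol barrier in electronic energy above the separated molecules at PBE0-D3(BJ)/def2-TZVP//B3LYP-D3(BJ)/def2-SVP in the gas phase.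

What of the reaction energy? We take the same order of levels. The starting entry is a -62.9 kcal/mol reaction energy in electronic energy between the separate, relaxed molecules of the two sides at B3LYP-D3(BJ)/def2-SVP in the gas phase. Below it stands a -57.1 kcal/mol reaction energy in electronic energy between the separate, relaxed molecules of the two sides at B3LYP-D3(BJ)/def2-TZVP//B3LYP-D3(BJ)/def2-SVP in the gas phase. Then we have a -72.0 kcal/mol reaction energy in electronic energy between the separate, relaxed molecules of the two sides at M06-2X/6-31G(d)//B3LYP-D3(BJ)/def2-SVP in the gas phase. The column closes with a -67.9 kcal/mol reaction energy in electronic energy between the separate, relaxed molecules of the two sides at PBE0-D3(BJ)/def2-TZVP//B3LYP-D3(BJ)/def2-SVP in the gas phase.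

Back to the barrier, and how each number stands against our starting one. Set against B3LYP-D3(BJ)/def2-SVP, B3LYP-D3(BJ)/def2-TZVP//B3LYP-D3(BJ)/def2-SVP raises the barrier, counted from the separated molecules, by 2.3 kcal/mol, both in electronic energy in the gas phase. Set against B3LYP-D3(BJ)/def2-SVP, M06-2X/6-31G(d)//B3LYP-D3(BJ)/def2-SVP moves the barrier, counted from the separated molecules, by 0.9 kcal/mol, which counts as about the same, both in electronic energy in the gas phase. Set against B3LYP-D3(BJ)/def2-SVP, PBE0-D3(BJ)/def2-TZVP//B3LYP-D3(BJ)/def2-SVP raises the barrier, counted from the separated molecules, by 1.3 kcal/mol, both in electronic energy in the gas phase.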